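On seeing the two molecules, the forecaster thought of a ring closure in which two new bonds form across the alkene. The whole change is `COC(=O)[CH:1]=[N+:6]=[N-:4].NC(=O)[CH:9]=[CH2:3]>>COC(=O)[C@@H:1]1[N:6]=[N:4][CH2:3][C@H:9]1C(N)=O`, and partner A is `COC(=O)[CH:1]=[N+:6]=[N-:4]`, which bears C1, N4 and N6, and partner B is `[CH2:3]=[CH:9]C(N)=O`, which bears C3 and C9. As drawn, C1 carries an ester group and C9 carries an amide group, while C3 is a methylene end.

The forecaster reasoned that C1 should be the nucleophilic end of its molecule, and it thought the ester group would temper that. It reasoned that the amide group would make C3 the most electrophilic site of the alkene. The forecaster judged that the pairing at hand would be a mismatch of polarity, since the nucleophilic carbon would not reach that site. It also thought that the groups on C1 and C9 would get in each other's way as the bond closes. Both effects should push the barrier up against a well-paired case of the same kind. The forecaster inferred that a poor pairing should keep the two forming bonds from differing greatly in length, and it expected the carbon-carbon contact to run slightly in front. The forecaster concluded that the transition state would be central.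

What has to be known first is the geometry of the saddle point, where the reacting atoms form a ring of five atoms. How close have the two carbons come? The optimised structure has C1-C9 at 2.23 Å at the transition state. On this carbon-carbon contact, the forecast of 2.25 Å for C1-C9 is 0.02 Å longer than the calculated value and counts as a hit. What of the contact between nitrogen and the methylene end? There the saddle point shows N4-C3 at 2.12 Å. The forecast of 2.35 Å for N4-C3 is 0.23 Å longer than the calculated value.

Lengths alone do not tell how much bonding is present, and for that a measure must be fixed: by bond order is meant the Wiberg bond order in the IAO basis, at B3LYP-D3(BJ)/def2-SVP. In the calculation, C1-C9 has covered 35% of the way to its product bond order at the transition state, and N4-C3 has covered 40% of the way to its product bond order. The guess that the carbon-carbon contact would run slightly in front does not hold: N4-C3 is shorter and a little further along. As for the pair, the two forming bonds have made 37% of their change in bond order on average. Regarding the place of the saddle point on the path, the blind forecast that the transition state would be central does not hold: the transition state is early.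

What does it cost to bring each molecule into its shape at the saddle point? An energy needs its convention: the level is ωB97M-V/def2-TZVP//B3LYP-D3(BJ)/def2-SVP in the gas phase and the energies are given in electronic energy, unless something else is named; a barrier is counted from the separated molecules. For the two molecules, the electronic distortion energy of partner A at B3LYP-D3(BJ)/def2-SVP in the gas phase, 25.3 kcal/mol, is larger than that of partner B, 7.3 kcal/mol. Against this cost stands an electronic interaction energy of -23.0 kcal/mol between the two distorted partners at the transition state at B3LYP-D3(BJ)/def2-SVP in the gas phase.

Where does the path end in energy? The ring closure comes with a -35.0 kcal/mol reaction energy in electronic energy between the separate, relaxed molecules of the two sides at ωB97M-V/def2-TZVP//B3LYP-D3(BJ)/def2-SVP in the gas phase.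

How high is the climb, and how does the answer depend on the method? A simpler treatment yields a 9.7 kcal/mol barrier in electronic energy above the separated molecules at B3LYP-D3(BJ)/def2-SVP in the gas phase. A second functional with a diffuse basis gives a 15.0 kcal/mol barrier in electronic energy above the separated molecules at ωB97X-D/6-311+G(d,p)//B3LYP-D3(BJ)/def2-SVP in the gas phase. The value to be judged is a 14.7 kcal/mol barrier in electronic energy above the separated molecules at ωB97M-V/def2-TZVP//B3LYP-D3(BJ)/def2-SVP in the gas phase. For this height, the blind forecast of 20.0 kcal/mol for the barrier in electronic energy above the separated molecules at ωB97M-V/def2-TZVP//B3LYP-D3(BJ)/def2-SVP in the gas phase lies 5.3 kcal/mol over the calculated value.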